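Two molecules start both paths: `C[C:7](C)=[S+:6][O-:1]`, whose C7 carries two methyl groups and is drawn doubly bonded to S6, with a positive formal charge on S6 and a negative one on O1, and the terminal alkyne `CC(=O)OCC[C:2]#[CH:9]`, whose C2 carries the side chain with the acetate ester and whose C9 carries a hydrogen. The chain of C7, S6 and O1 has two ends, C7 and O1, and the alkyne offers two carbons, C2 and C9. That leaves two pairings. On the substituted carbon at carbon path, C7-C2 forms and O1-C9 forms, and the product is `CC(=O)OCC[C:2]1=[CH:9][O:1][S:6][C:7]1(C)C`. On the substituted carbon at oxygen path the pairing is crossed: C7-C9 forms, O1-C2 forms, and the product is `CC(=O)OCC[C:2]1=[CH:9][C:7](C)(C)[S:6][O:1]1`. Each product holds a ring of five atoms, made up of C2, C9, O1, S6 and C7 in both, with a different sequence around the ring: in one, O1 is bonded to C9 and C7 to C2; in the other, O1 is bonded to C2 and C7 to C9. The drawing also shows what the paths share. C7-S6 drops to a single bond on both, C2-C9 is drawn triple in the alkyne and double in either product, and the acetate ester takes part in no drawn bond change.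

Three questions stand open. How far have the new bonds come at each transition state? How high is each barrier? And what sets the two transition states apart?

Throughout, bond orders are Wiberg bond orders in the IAO basis and charges are IAO charges, at B3LYP-D3(BJ)/def2-SVP. The reacting atoms of each path form a ring of five atoms at the transition state. For the pairing of C2 with C7 and of C9 with O1, the optimised structure has lengths of 2.31 Å for C7-C2 and 2.05 Å for O1-C9 at the transition state of the substituted carbon at carbon path. O1-C9 and C7-C2 are about equally far along at the transition state of the substituted carbon at carbon path. The crossed pairing brings other atoms into contact, and its saddle point has lengths of 2.14 Å for C7-C9 and 2.29 Å for O1-C2 at the transition state of the substituted carbon at oxygen path. As for the place of these saddle points along the paths, the transition state is early in both paths.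

How high do the two saddle points stand? Unless something else is named, an energy here is an electronic energy at ωB97M-V/def2-TZVP on geometries from B3LYP-D3(BJ)/def2-SVP in the gas phase and a barrier is counted from the separated molecules. In the calculation, going from the substituted carbon at oxygen path to the substituted carbon at carbon path raises the barrier in electronic energy above the separated molecules at ωB97M-V/def2-TZVP//B3LYP-D3(BJ)/def2-SVP in the gas phase by 2.5 kcal/mol, from 22.6 kcal/mol to 25.1 kcal/mol. The substituted carbon at oxygen path is favoured over the substituted carbon at carbon path, of the paths computed. The barrier in electronic energy above the separated molecules at B3LYP-D3(BJ)/def2-SVP in the gas phase on the substituted carbon at oxygen path, 10.7 kcal/mol, is lower than that on the substituted carbon at carbon path, 14.4 kcal/mol.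

Next come the products, two isomers with the same atoms in a different sequence around the ring. The reaction energy in electronic energy between the separate, relaxed molecules of the two sides at ωB97M-V/def2-TZVP//B3LYP-D3(BJ)/def2-SVP in the gas phase on the substituted carbon at oxygen path, -50.5 kcal/mol, is lower than that on the substituted carbon at carbon path, -46.5 kcal/mol.

What separates the two transition states in charge? Take C7, the carbon with the two methyl groups, which takes a new bond on both paths: the charge on C7 at the transition state of the substituted carbon at oxygen path, -0.08 e, and that at the transition state of the substituted carbon at carbon path, -0.09 e, are about the same. The alkyne carbons carry -0.25 e on C9 at the transition state of the substituted carbon at oxygen path and 0.05 e on C2. The same two atoms carry -0.13 e on C9 at the transition state of the substituted carbon at carbon path and -0.10 e on C2. O1 meets a different alkyne carbon on each path. The charge on O1 at the transition state of the substituted carbon at carbon path, -0.69 e, is more positive than that at the transition state of the substituted carbon at oxygen path, -0.75 e. Does the charge on O1 at the transition state go along with the barrier here?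

In this pair the lower barrier in electronic energy above the separated molecules at ωB97M-V/def2-TZVP//B3LYP-D3(BJ)/def2-SVP in the gas phase goes with the more negative charge on O1 at the transition state.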